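What can be read off before anything is computed? The step as drawn is `C/[CH:6]=[CH:5]/[CH:3]=[CH2:9].Fc1c(F)c(F)c(C[CH:7]=[O:1])c(F)c1F>>C[C@H:6]1[CH:5]=[CH:3][CH2:9][O:1][C@H:7]1Cc1c(F)c(F)c(F)c(F)c1F`. C6 carries the methyl group at one end of the diene, and C9 is a bare methylene end at the other. C7 carries a hydrogen and a methylene that leads to the pentafluorinated ring, and O1 is doubly bonded to C7. Two bonds form, C6-C7 and C9-O1, so a ring of six atoms closes. C7-O1, C5-C6 and C3-C9 drop to single bonds, and C5-C3 rises to a double bond.

The step drawn here, read from left to right, is a hetero-Diels-Alder reaction of a diene with a heterodienophile.

What should such a step cost? The forecaster reasoned that an aldehyde without catalyst or acid would be a reluctant partner. It reasoned that the carbon-oxygen double bond would be strong and that the ring could pull only inductively through the methylene. The forecaster argued that joining C7 to the methyl-bearing end would miss the terminus with the larger frontier orbital. The forecaster concluded that these points should push the barrier up. The forecaster reasoned that a carbon-carbon and a carbon-oxygen pi bond would be traded for two new single bonds. It expected the strong carbon-oxygen pi bond to shrink the gain, and it thought the lost diene conjugation should trim it further. The forecaster expected a moderately exothermic step.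

Before a barrier can mean anything, its terms need fixing: the setting, unless another is named: electronic energy, ωB97M-V/def2-TZVP//B3LYP-D3(BJ)/def2-SVP, the gas phase, with a barrier measured from the separated molecules. How high is the climb, then? The calculation arrives at a barrier of 24.0 kcal/mol at ωB97M-V/def2-TZVP//B3LYP-D3(BJ)/def2-SVP in the gas phase, in electronic energy, above the separated molecules. The blind forecast of 32.0 kcal/mol for the barrier in electronic energy above the separated molecules at ωB97M-V/def2-TZVP//B3LYP-D3(BJ)/def2-SVP in the gas phase turned out 8.0 kcal/mol too high.

The separated molecules are one zero, and is there another? The same saddle point also carries a barrier of 28.5 kcal/mol at ωB97M-V/def2-TZVP//B3LYP-D3(BJ)/def2-SVP in the gas phase, in electronic energy, above the complex of the two partners. How far apart do the two zeros lie on the geometry's own level? Counted from the complex of the two partners the barrier in electronic energy at B3LYP-D3(BJ)/def2-SVP in the gas phase is 7.2 kcal/mol higher than counted from the separated molecules. One caution: in a basis of this size each partner borrows the other's basis functions once the two are close, which lowers the complex and the transition state by a few kcal/mol against the separated molecules (basis-set superposition).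

Does the method move the number? Level after level on the same structures (the saddle point and the minima on both sides, from B3LYP-D3(BJ)/def2-SVP), the barrier in electronic energy above the separated molecules in the gas phase reads 17.1 kcal/mol at B3LYP-D3(BJ)/def2-SVP, 28.9 kcal/mol at B3LYP/6-31G(d), 22.7 kcal/mol at B3LYP-D3(BJ)/def2-TZVP and 24.0 kcal/mol at ωB97M-V/def2-TZVP. Taken one at a time, going from B3LYP-D3(BJ)/def2-SVP to B3LYP/6-31G(d)//B3LYP-D3(BJ)/def2-SVP, in electronic energy in the gas phase, raises the barrier, counted from the separated molecules, by 11.8 kcal/mol. Likewise, going from B3LYP-D3(BJ)/def2-SVP to B3LYP-D3(BJ)/def2-TZVP//B3LYP-D3(BJ)/def2-SVP, in electronic energy in the gas phase, raises the barrier, counted from the separated molecules, by 5.6 kcal/mol.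

What of a surrounding medium? The barrier, counted from the separated molecules, rises by 1.9 kcal/mol on the way from the gas phase into a conductor-like polarizable continuum model of acetonitrile, at B3LYP-D3(BJ)/def2-SVP, in electronic energy. Next, the barrier, counted from the separated molecules, rises by 2.3 kcal/mol on the way from the gas phase into the SMD (solvation model based on density) continuum model of acetonitrile, at B3LYP-D3(BJ)/def2-SVP, in electronic energy. Finally, the barrier, counted from the separated molecules, rises by 1.8 kcal/mol on the way from the gas phase into the SMD (solvation model based on density) continuum model of toluene, at B3LYP-D3(BJ)/def2-SVP, in electronic energy.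

Where does the step lead? The calculation reaches a reaction energy of -27.2 kcal/mol at ωB97M-V/def2-TZVP//B3LYP-D3(BJ)/def2-SVP in the gas phase, in electronic energy, between the separate, relaxed molecules of the two sides. The blind forecast of -16.0 kcal/mol for the reaction energy in electronic energy between the separate, relaxed molecules of the two sides at ωB97M-V/def2-TZVP//B3LYP-D3(BJ)/def2-SVP in the gas phase turned out 11.2 kcal/mol too high. The path shows a reaction energy of -17.3 kcal/mol at ωB97M-V/def2-TZVP//B3LYP-D3(BJ)/def2-SVP in the gas phase, in electronic energy, between the minima at the two ends of the path. It also shows a reaction energy of -15.2 kcal/mol at B3LYP-D3(BJ)/def2-SVP in the gas phase, in electronic energy, between the minima at the two ends of the path.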